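In `CN1[C:1](=[O:4])C[CH:9](C)[CH:7]1[OH:2]>>CN([C:1]1([OH:4])C[CH:9]1C)[CH:7]=[O:2]` a hydroxyl group sits on C7, a carbonyl oxygen sits on C1, and the ring nitrogen, which carries a methyl group, is bonded to both of these carbons. What changes in this step is this: a carbon-carbon bond forms, a hydrogen-oxygen bond forms, a carbon-carbon bond breaks, a hydrogen-oxygen bond breaks, a carbon-oxygen single bond becomes a double bond and a carbon-oxygen double bond becomes a single bond; the class of this step holds steps that start from one molecule, taken from two public data sets and computed anew, that share one pattern of such changes with it. The sorting looks at the changing bonds and at which of them share an atom, at nothing beyond in the molecule; the members hold up to 10 non-hydrogen atoms.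

The reactant is a five-membered lactam whose ring runs through the nitrogen, C1, a methylene carbon, C9 and C7. C1 is the amide carbonyl carbon, with O4 as its oxygen. C7 bears one hydrogen and O2, and O2 carries H2. C9 bears one hydrogen and a methyl group, and it stands between C7 and the methylene carbon. In this step C7-C9 breaks, which opens the lactam ring, and C9-C1 forms between the methyl-bearing carbon and the carbonyl carbon. O2-H2 breaks and O4-H2 forms. C7-O2 rises to a double bond, and C1-O4 drops to a single bond. At the saddle point the reacting atoms C1, O4, H2, O2, C7 and C9 form a ring of six atoms. New in the product is a three-membered carbon ring made of C1, C9 and the methylene carbon. C1 now bears a hydroxyl group and the nitrogen, and C7 is a formyl carbon on that nitrogen, with O2 as its carbonyl oxygen.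

In this class one molecule passes through the saddle point; its barriers here are measured from the minimum at the reactant end of the path, at B3LYP-D3(BJ)/def2-SVP, on that level's own geometries and harmonic frequencies, the gas ideal at 1 atm, 298.15 K. A free energy of activation holds more than the electronic barrier: the changes in zero-point energy and thermal enthalpy, and the entropy change times minus the temperature. This step's barrier is 88.1 kcal/mol in electronic energy and 83.6 kcal/mol in free energy: a correction of -4.5 kcal/mol. Counted over 162 of the class's steps, the correction has a median of -2.6 kcal/mol; the middle four fifths reach from -4.0 kcal/mol to -1.5 kcal/mol; the step told here lies under that range. The rule to carry over: electronic barrier less 2.6 kcal/mol gives the barrier in free energy, within 1.4 kcal/mol for at least four in five counted steps. On this step the rule predicts 85.5 kcal/mol, the calculation finds 83.6 kcal/mol, 1.9 kcal/mol away, outside the margin.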